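Start with what is drawn. The azide ion `[N-:8]=[N+:5]=[N-:6]` carries a formal negative charge on each of its end nitrogens, N8 and N6, with the positive N5 between them. Its partner `[CH3:2][CH2:4][F:1]` is a chain of two carbons: C4 bears the fluorine F1, and its neighbour C2 bears H2. In the step `[N-:8]=[N+:5]=[N-:6].[CH3:2][CH2:4][F:1]>>[NH:8]=[N+:5]=[N-:6].[CH2:2]=[CH2:4].[F-:1]` the end nitrogen picks up that hydrogen. N8-H2 forms, H2-C2 breaks and C4-F1 breaks, while C2-C4 rises to a double bond. The products are `[N-]=[N+]=N`, `C=C` and free fluoride `[F-]`. The transition state has the anti shape.

How high is the barrier of this step? And is there one number for it, or does the number depend on where the count begins and on the level chosen for the energy? A convention comes before any figure: energies are given in electronic energy at ωB97M-V/def2-TZVP//B3LYP-D3(BJ)/ma-def2-SVP (with p functions on hydrogen) in a conductor-like polarizable continuum model of acetonitrile, unless something else is named, and a barrier is counted from the separated molecules; the geometries were optimised in that medium too.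

For this convention the calculation finds a 44.7 kcal/mol barrier in electronic energy above the separated molecules at ωB97M-V/def2-TZVP//B3LYP-D3(BJ)/ma-def2-SVP (with p functions on hydrogen) in a conductor-like polarizable continuum model of acetonitrile.

Now the starting point of the count. What does the same saddle point cost when the count begins at another zero? Counted anew, the climb comes out as a 47.0 kcal/mol barrier in electronic energy above the complex of the two partners at ωB97M-V/def2-TZVP//B3LYP-D3(BJ)/ma-def2-SVP (with p functions on hydrogen) in a conductor-like polarizable continuum model of acetonitrile.

How far apart do the two zeros lie at the level of the geometries themselves? There, counted from the complex of the two partners the barrier in electronic energy at B3LYP-D3(BJ)/ma-def2-SVP (with p functions on hydrogen) in a conductor-like polarizable continuum model of acetonitrile is 1.7 kcal/mol higher than counted from the separated molecules. One caution: in a basis of this size each partner borrows the other's basis functions once the two are close, which lowers the complex and the transition state by a few kcal/mol against the separated molecules (basis-set superposition).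

What remains is the level of theory, with every structure held as it is. What does each level make of the same saddle point? Side by side, on the geometries optimised at B3LYP-D3(BJ)/ma-def2-SVP (with p functions on hydrogen), the saddle point's and those of the minima on both sides, the barrier in electronic energy above the separated molecules in a conductor-like polarizable continuum model of acetonitrile comes to 36.4 kcal/mol at B3LYP-D3(BJ)/ma-def2-SVP (with p functions on hydrogen), 46.5 kcal/mol at M06-2X/def2-TZVP, 40.9 kcal/mol at PBE0-D3(BJ)/def2-TZVP, 44.4 kcal/mol at ωB97X-D/def2-TZVP and 44.7 kcal/mol at ωB97M-V/def2-TZVP.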